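As drawn, the ketene `CC[CH:1]=[C:2]=O` carries an ethyl group and one hydrogen on C1, and C1 is double-bonded to C2, which bears the ketene oxygen. The aldehyde `COC(=O)OC[CH:9]=[O:3]` has one hydrogen on C9, a double bond from C9 to O3, and a methylene group on C9 that carries the methyl carbonate group. The product `CC[C@@H:1]1[C:2](=O)[O:3][C@@H:9]1COC(=O)OC` contains a four-membered ring. Two bonds form, C1-C9 and C2-O3, while C1-C2 drops to a single bond and C9-O3 drops to a single bond. The ethyl group remains on C1, and the carbonate-bearing methylene remains on C9.

From these structures, the forecaster reasoned that C2 would be the electrophilic carbon and that O3, with its lone pairs, would be its natural partner. It expected C1 to act as the nucleophilic end of the ketene and C9 as an electrophilic carbon. The forecaster concluded that C2-O3 would develop first and that C1-C9 would close afterwards. The path would then run in two stages, with oxygen bonding to the ketene carbon and ring closure coming next. The forecaster argued that the carbonate-bearing methylene would reduce the donor quality of O3. It reasoned that attack by the aldehyde oxygen on a ketene without a Lewis acid would be intrinsically costly. The transition state was expected to lie roughly midway between reactants and product.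

The discussion now passes from the drawn structures to the path itself. From this point on, what follows is electronic energy at B3LYP-D3(BJ)/def2-SVP in the gas phase wherever nothing else is named, with each barrier counted from the complex of the two partners. Likewise, by bond order is meant the Wiberg bond order in the IAO basis, by charge the IAO charge.

On the climb, the two new contacts are the features to inspect. 26% into the stretch of the path in which the bonds change, the electronic energy at B3LYP-D3(BJ)/def2-SVP in the gas phase stands at 23.1 kcal/mol above the complex of the two partners; C1-C9 is 2.26 Å long (bond order 0.22), C2-O3 is 2.03 Å long (0.21).

Where along this stretch does the summit lie? The transition state comes at 34% of the stretch of the path in which the bonds change. The blind forecast that the transition state would be central does not hold: judged by how far the bond changes have come, the transition state is early.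

How high is that summit? The calculation gives a barrier of 24.6 kcal/mol in electronic energy above the complex of the two partners at B3LYP-D3(BJ)/def2-SVP in the gas phase. Beside it stands a barrier of 26.5 kcal/mol in electronic energy above the complex of the two partners at ωB97M-V/def2-TZVP//B3LYP-D3(BJ)/def2-SVP in the gas phase. On the height of the climb, the blind forecast of 30.0 kcal/mol for the barrier in electronic energy above the complex of the two partners at B3LYP-D3(BJ)/def2-SVP in the gas phase came out 5.4 kcal/mol too high.

Do the two bonds change together or one after the other? C1-C9 and C2-O3 are about equally far along at the transition state. A second measure is the place on the path where each change reaches its midpoint. Over the stretch as a whole, C1-C9 reaches half of its change at 44% of the stretch of the path in which the bonds change, and C2-O3 reaches half of its change at 44% of that stretch. Regarding the sequence of the new bonds, the blind forecast that C2-O3 would change before C1-C9 along the path stays open: the calculation does not settle it. The forecast that the path would run in two stages does not hold: along the path the bonds change in one stage.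

What remains is the product end of the path, where the four-membered ring is the object of interest. 97% into the stretch of the path in which the bonds change, the electronic energy at B3LYP-D3(BJ)/def2-SVP in the gas phase stands at 12.2 kcal/mol below the complex of the two partners; C1-C9 is 1.60 Å long (bond order 0.93), C2-O3 is 1.39 Å long (0.97).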